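How far along its path does the saddle point of this step lie, and does this step go with the others of its class?

Begin at the reactant end of the path, before any bond has started to change. The whole step, with its reacting atoms labelled, is `CCC[C:5](/[CH:7]=[N:2]/C)=[N+:9]=[N-:8]>>CCC[c:5]1[cH:7][n:2](C)[n:8][n:9]1`. As drawn, from left to right, this step is a ring closure of an alpha-diazoimine to a 1,2,3-triazole.

Take the left side slowly. The reactant, `CCC[C:5](/[CH:7]=[N:2]/C)=[N+:9]=[N-:8]`, is an open chain, and no ring stands anywhere in it. Its centre is C5, which carries three groups: a propyl chain, the diazo group and the imine carbon C7. The diazo group is a pair of nitrogens attached to C5 through N9, with N8 at its outer end. As drawn, N9 bears a formal positive charge and N8 a formal negative charge. C7 bears one hydrogen and is double-bonded to N2, and N2 carries a methyl group. Read along the chain, the reacting atoms run N8, N9, C5, C7, N2, so the two atoms at its ends are N8 and N2.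

Now the right side. The product, `CCC[c:5]1[cH:7][n:2](C)[n:8][n:9]1`, is a ring of five atoms, two carbons and three nitrogens, and it carries no formal charges. Going round it, the order is N2, N8, N9, C5, C7, and the ring closes between the two ends of the old chain: N2-N8 forms. That is the one new bond of the step, and as drawn no bond breaks. No atom leaves, and no group moves to another atom. The methyl group stays on N2, which now stands in the ring beside N8. The hydrogen stays on C7, and the propyl chain stays on C5, the ring carbon next to N9. N8 and N9 carry no group on either side of the arrow.

The remaining changes lie in the bonds of the old chain. With the ring drawn in alternating bonds, C7-C5 rises to a double bond, and N2-C7 and C5-N9 each drop to a single bond. N9-N8 stays in place as a bond of the ring, joining the two nitrogens of the former diazo group.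

Counted from the minimum at the reactant end of the path, the energies are electronic, at B3LYP-D3(BJ)/def2-SVP in the gas phase; how far a bond has come is measured by the share made of its change in Wiberg bond order from end to end of the path. The step has a barrier of 7.8 kcal/mol and a reaction energy of -24.4 kcal/mol. The saddle point in numbers: N2-N8 2.28 Å (bond order 0.32). At the saddle point the forming bond has come 21% of its way; its class, 54 steps computed alike, has a median of 20%, with eight of ten from 16% to 23%: this step lies inside that span. Of these steps the half with a reaction energy of -22.4 kcal/mol or under has its saddle points at a median of 19%, the other half at 21%: in this class the bonds have come less far at the saddle points of the more downhill steps; this step is of the more downhill half. Its class beside two others computed alike, in the order of their median reaction energies; each gives that median and the median of how far the bonds have come at the saddle points: a 1,3-dipolar cycloaddition of a diazo compound to an alkyne, 233 steps: -44.0 kcal/mol, 27%; this step's class, 54 steps: -22.4 kcal/mol, 20%; a Nazarov cyclisation, 34 steps: -2.8 kcal/mol, 45%. A next step of this step's class has 4 points to allow for around the class's median: eight of ten or more of its steps keep within that; less far the more downhill that next step is.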